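Which bonds change in `FC(F)(F)[C:6]1=[CH:3][CH2:5][N:1]=[N:9][CH2:2]1>>FC(F)(F)[C:6]([CH:3]=[CH2:5])=[CH2:2].[N:1]#[N:9]`, and what stands on each side of the arrow? As drawn, from left to right, this step is a retro-Diels-Alder loss of dinitrogen from a 3,6-dihydropyridazine to a diene. Two bonds have to break, C5-N1 and C2-N9, and no two atoms that are apart in the reactant become joined. C5-C3 rises to a double bond, C6-C2 rises to a double bond, and C3-C6 drops to a single bond. N9-N1, a double bond in the reactant, becomes the triple bond of dinitrogen. The reactant is one six-membered ring of four carbon atoms and two adjacent nitrogen atoms. Its ring sequence is C6, C3, C5, N1, N9, C2, closing back onto C6. The product side holds two separate molecules. One is dinitrogen, made of N1 and N9 alone. The other is an open-chain diene whose four carbons run C2, C6, C3, C5, with a double bond at each end of that chain. At the reacting atoms, C5 and C2 are methylene carbons, each with two hydrogens and each bound to one nitrogen on the reactant side. C3 carries one hydrogen. C6 carries the trifluoromethyl group and no hydrogen. Both levels are run on one set of geometries, from B3LYP-D3(BJ)/def2-SVP; each reaction energy is taken between the separate, relaxed molecules of the two sides; electronic energies in the gas phase are used throughout. At M06-2X/def2-TZVP this step's reaction energy is -36.4 kcal/mol; at ωB97M-V/def2-TZVP it is -35.2 kcal/mol; the shift is +1.2 kcal/mol. Among the 345 steps counted for this class, the median shift is +1.1 kcal/mol, with eight of ten between +0.6 kcal/mol and +1.8 kcal/mol; this step is among those counted and lies inside that span. As to a further step of the class, the reaction energy at ωB97M-V/def2-TZVP is estimated as the one at M06-2X/def2-TZVP plus 1.1 kcal/mol, give or take 0.7 kcal/mol, that span's farthest reach from its median; such a margin covers the move from one level to the other and says nothing of the error left at the second. For this step the rule yields -36.4 kcal/mol plus 1.1 kcal/mol, that is -35.3 kcal/mol; at ωB97M-V/def2-TZVP the calculation gives -35.2 kcal/mol; the difference, 0.1 kcal/mol, is inside the margin.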